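The forecaster could see the structures, the bonds that change, the level and the medium; it could see no number of the calculation. The step as drawn is `ClC(Cl)(Cl)[C:2]([O:4][C@@H:7](c1ccc(Br)cc1)[CH:9]=[CH2:1])=[NH:5]>>ClC(Cl)(Cl)[C:2](=[O:4])[NH:5][CH2:1]/[CH:9]=[CH:7]\c1ccc(Br)cc1`. The step drawn here, read from left to right, is a [3,3]-sigmatropic rearrangement of an allylic imidate to an amide (the Overman type).

C7 carries the bromophenyl ring and is joined to O4 and to C9. C2 carries the trichloromethyl group and is joined to O4 and to N5. N5-C1 forms and O4-C7 breaks. C2-O4 rises to a double bond and C7-C9 rises to a double bond, while N5-C2 and C9-C1 each drop to a single bond. The reacting atoms form a ring of six atoms, in a chair. The drawn product has the aryl ring cis to the methylene at C1.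

The forecaster reasoned that the amide carbonyl would be far more stable than the imidate, so it expected a strongly exothermic step. Such a step should have a transition state that is not late. The forecaster expected the bromophenyl ring on C7 to stabilize positive charge on the allyl fragment as O4-C7 loosened. It expected the trichloromethyl group on C2 to make N5 a poorer donor and O4 a better leaving group. These effects should give the transition state a loose, somewhat dissociative character. The forecaster expected O4-C7 to be stretched beyond a normal single bond and N5-C1 to be still long. The forecaster reasoned that the aryl ring would have to sit pseudoaxially in the chair for the cis product, and that this would add to the barrier. The forecaster judged the barrier by weighing that penalty against the stabilization from the aryl ring. The forecaster concluded that the transition state would be central, with bond breaking advanced and bond formation incomplete.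

The calculation now takes up these questions in turn. The level is ωB97M-V/def2-TZVP//B3LYP-D3(BJ)/def2-SVP in the gas phase and the energies are given in electronic energy, unless something else is named; a barrier is counted from the minimum at the reactant end of the path. The overall balance of the step comes to a -18.9 kcal/mol reaction energy in electronic energy between the minima at the two ends of the path at ωB97M-V/def2-TZVP//B3LYP-D3(BJ)/def2-SVP in the gas phase. On its way the path crosses a 34.4 kcal/mol barrier in electronic energy above the minimum at the reactant end of the path at ωB97M-V/def2-TZVP//B3LYP-D3(BJ)/def2-SVP in the gas phase. The blind forecast of 27.0 kcal/mol for the barrier in electronic energy above the minimum at the reactant end of the path at ωB97M-V/def2-TZVP//B3LYP-D3(BJ)/def2-SVP in the gas phase came out 7.4 kcal/mol too low.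

The bond that breaks appears in the optimised structures as O4-C7 measuring 1.45 Å at the reactant end of the path and then as O4-C7 measuring 2.02 Å at the transition state. The forecast of 2.10 Å for O4-C7 came out 0.08 Å too long, which counts as a hit. The new bond appears as N5-C1 measuring 2.33 Å, set beside N5-C1 measuring 1.45 Å at the product end of the path. The blind forecast of 2.40 Å for N5-C1 at the transition state came out 0.07 Å too long, which counts as a hit.

How far has each bond come at the saddle point? Charges are IAO charges and bond orders are Wiberg bond orders in the IAO basis, at B3LYP-D3(BJ)/def2-SVP. The two drawn changes stand at N5-C1 with a bond order of 0.22 at the transition state and O4-C7 with a bond order of 0.34. Around C2 the calculation has C2-O4 with a bond order of 1.38 and N5-C2 with a bond order of 1.60. Among C7, C9 and C1 it has C7-C9 with a bond order of 1.32 and C9-C1 with a bond order of 1.60. N5-C1 stands at 22% of its change in bond order, and O4-C7 stands at 62% of its change in bond order. The two forming and breaking bonds have made 42% of their change in bond order on average. At the transition state, N5-C1 is less advanced than O4-C7. The step has a synchronicity of 0.53 at the transition state. The path runs in one stage. The blind forecast that the transition state would be central holds: the saddle point is central.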